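The forecaster in this case could see the structures, the bonds that change, the level, the medium and the question. It could see no number of the calculation. The step is `COC(=O)C[N:3]1CCCC1.[CH3:1][Br:7]>>COC(=O)C[N+:3]1([CH3:1])CCCC1.[Br-:7]`. The step drawn here, read from left to right, is a Menshutkin reaction (an amine with an alkyl halide). Partner A is `COC(=O)C[N:3]1CCCC1`, which bears N3, and partner B is `[CH3:1][Br:7]`, which bears C1 and Br7. The ring of partner A has five atoms, and a methylene group ties its nitrogen to the ester group. N3 is bonded to three carbons, two in the ring and the methylene. Partner B has a single carbon, C1, which bears three hydrogens and Br7. Between the two sides of the drawing, N3-C1 forms and C1-Br7 breaks, while N3 takes a positive formal charge and Br7 departs as bromide.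

The forecaster reasoned that the ester group would pull on the nitrogen lone pair and make N3 a somewhat weaker nucleophile. It reasoned that the ring would keep its substituents tied back and that the methyl carbon would add no penalty of its own. It thought that bromide would be a good leaving group. The forecaster concluded that the pull of the ester group should raise the barrier somewhat. For the transition state, the forecaster pictured C1-Br7 stretched from its resting length and N3-C1 still longer than its final value. It inferred that this balance should make the transition state central.

The calculation locates a saddle point with a single imaginary frequency of 450i cm-1 and an angle N3-C1-Br7 of 178° at the transition state. Along the path the bonds change in one stage. The path opens with C1-Br7 measuring 1.98 Å at the reactant end of the path and passes through C1-Br7 measuring 2.36 Å at the transition state. The forecast of 2.45 Å for C1-Br7 came out 0.09 Å too long, which counts as a hit. On the side of the nitrogen, the path ends with N3-C1 measuring 1.51 Å at the product end of the path, and its saddle point has N3-C1 measuring 2.23 Å at the transition state. The forecast of 2.15 Å for N3-C1 came out 0.08 Å too short, which counts as a hit.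

For what comes next, the charges are IAO charges and the bond orders are of Wiberg's kind, in the IAO basis, at B3LYP-D3(BJ)/ma-def2-SVP (with p functions on hydrogen). How far have the two bonds come? The optimised structure has N3-C1 with a bond order of 0.31 at the transition state and C1-Br7 with a bond order of 0.57. N3-C1 has covered 32% of the way to its product bond order, and C1-Br7 has covered 42% of the way to its product bond order. On average the two forming and breaking bonds stand at 37% of their change in bond order. The same structure carries a synchronicity of 0.87 at the transition state. Where does this leave the saddle point on the path? The blind forecast that the transition state would be central does not hold: the transition state is early.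

Charge comes next. The nitrogen shows a charge of -0.26 e on N3 at the reactant end of the path beside a charge of -0.15 e on N3 at the transition state. The bromine shows a charge of -0.13 e on Br7 at the reactant end of the path beside a charge of -0.55 e on Br7 at the transition state. Counted by molecule, partner A has given up 0.27 e of charge at the transition state, and partner B has taken up 0.27 e of charge at the transition state. The frontier orbitals of the two partners give one further reading of the pair. The gap from the HOMO of partner A to the LUMO of partner B at B3LYP-D3(BJ)/ma-def2-SVP (with p functions on hydrogen), 5.6 eV, is smaller than the gap from the HOMO of partner B to the LUMO of partner A at B3LYP-D3(BJ)/ma-def2-SVP (with p functions on hydrogen), 7.5 eV.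

That leaves the energies. Here, what follows is free energy (harmonic, 1 atm) at ωB97M-V/def2-TZVP on geometries from B3LYP-D3(BJ)/ma-def2-SVP (with p functions on hydrogen) in a conductor-like polarizable continuum model of acetonitrile wherever nothing else is named, with each barrier counted from the separated molecules; the geometries were optimised in that medium too. The step as a whole carries a -12.9 kcal/mol reaction energy in free energy (harmonic, 1 atm) between the separate, relaxed molecules of the two sides at ωB97M-V/def2-TZVP//B3LYP-D3(BJ)/ma-def2-SVP (with p functions on hydrogen) in a conductor-like polarizable continuum model of acetonitrile. What does reaching the saddle point cost each partner? The 0.8 kcal/mol of electronic energy to distort partner A, the 16.1 kcal/mol of electronic energy to distort partner B and the electronic interaction energy of -11.6 kcal/mol between them add up to the barrier of 5.3 kcal/mol in electronic energy above the separated molecules at B3LYP-D3(BJ)/ma-def2-SVP (with p functions on hydrogen) in a conductor-like polarizable continuum model of acetonitrile. The climb to the saddle point comes out as a 23.2 kcal/mol barrier in free energy (harmonic, 1 atm) above the separated molecules at ωB97M-V/def2-TZVP//B3LYP-D3(BJ)/ma-def2-SVP (with p functions on hydrogen) in a conductor-like polarizable continuum model of acetonitrile. The blind forecast of 22.0 kcal/mol for the barrier in free energy (harmonic, 1 atm) above the separated molecules at ωB97M-V/def2-TZVP//B3LYP-D3(BJ)/ma-def2-SVP (with p functions on hydrogen) in a conductor-like polarizable continuum model of acetonitrile came out 1.2 kcal/mol too low, which counts as a hit.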